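Notes to self on the ring closure of `C=C/C=C(/C)C=C` to `CC1=CCCC=C1`. On seeing the structures, the forecaster thought of a thermal ring closure of a triene, with all six carbons of the chain taking part in one cyclic saddle point. Before going through that reasoning I want the atoms straight, so that I can follow it again when I come back to these notes.

What the drawing says, with the labelled reaction for reference: `C/[C:1](=[CH:6]/[CH:3]=[CH2:8])[CH:4]=[CH2:9]>>C[C:1]1=[CH:4][CH2:9][CH2:8][CH:3]=[CH:6]1`. C1 carries the methyl group and is joined to C6 and to C4. C6 is joined to C3. The two methylene ends are C8, attached to C3, and C9, attached to C4. In the product these two ends are joined, so a six-membered ring closes. C8-C9 forms. C3-C6 rises to a double bond and C1-C4 rises to a double bond. C8-C3 drops to a single bond, C6-C1 drops to a single bond and C4-C9 drops to a single bond. That makes six bonds that change, and only one of them is new.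

Now the forecast, which was made from the structures alone. The forecaster reasoned that the methyl group on C1 stands on an inner carbon and should not bear directly on the new bond. It thought the methyl group would tip the chain somewhat toward the coiled form that can close, and that it would lend a small electronic help to the developing ring. The forecaster argued that neither methylene end carries a polarising or demanding group, so the barrier should come close to that of an unsubstituted triene closure, with a slight reduction. For the position of the saddle point, the forecaster reasoned that a sigma bond would replace a pi bond, so the reaction should release heat, and that this should put the saddle point early on the path. For the geometry, the forecaster pictured the two ends as still a good way apart at the saddle point, so the new bond was expected to be long there when set against the single bond of the product.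

On to the calculation, geometry ahead of energies. The question for the geometry is how close the two methylene ends have come. The optimised saddle point has C8-C9 at 2.26 Å at the transition state, and the ring at the end of the path has C8-C9 at 1.53 Å at the product end of the path. The blind forecast of 2.20 Å for C8-C9 at the transition state came out 0.06 Å too short, which counts as a hit.

The energy comes next, and it needs a convention. For these notes, energies are given in enthalpy at B3LYP-D3(BJ)/def2-TZVP//B3LYP-D3(BJ)/def2-SVP in the gas phase, unless something else is named, and a barrier is counted from the minimum at the reactant end of the path. The reaction as a whole comes out with a -21.6 kcal/mol reaction energy in enthalpy between the minima at the two ends of the path at B3LYP-D3(BJ)/def2-TZVP//B3LYP-D3(BJ)/def2-SVP in the gas phase. I also wrote down how the climb depends on the functional, on one and the same set of structures. One check gives a barrier of 22.9 kcal/mol in enthalpy above the minimum at the reactant end of the path at ωB97X-D/6-311+G(d,p)//B3LYP-D3(BJ)/def2-SVP in the gas phase. Another gives a barrier of 17.8 kcal/mol in enthalpy above the minimum at the reactant end of the path at PBE0-D3(BJ)/def2-SVP//B3LYP-D3(BJ)/def2-SVP in the gas phase. The value to keep for the comparison is a barrier of 19.9 kcal/mol in enthalpy above the minimum at the reactant end of the path at B3LYP-D3(BJ)/def2-TZVP//B3LYP-D3(BJ)/def2-SVP in the gas phase. As regards that climb, the blind forecast of 27.0 kcal/mol for the barrier in enthalpy above the minimum at the reactant end of the path at B3LYP-D3(BJ)/def2-TZVP//B3LYP-D3(BJ)/def2-SVP in the gas phase came out 7.1 kcal/mol too high.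

What remains is how the six bonds stand at the saddle point. A word on definitions: the bond orders are of Wiberg's kind, in the IAO basis and the charges are IAO charges, at B3LYP-D3(BJ)/def2-SVP. The two methylene ends keep their charge, with -0.28 e on C8 at the reactant end of the path and -0.27 e on C8 at the transition state. The bond between them shows a C8-C9 bond order of 0.42. The two bonds to the methylene ends show a C8-C3 bond order of 1.48 and a C4-C9 bond order of 1.49. Further inside the chain the calculation finds a C3-C6 bond order of 1.44, a C1-C4 bond order of 1.40 and a C6-C1 bond order of 1.40. Along the path the bonds change in one stage. Counted as progress, C8-C9 has made 41% of its change in bond order at the transition state. On where that places the saddle point, the blind forecast that the transition state would be early does not hold: the transition state is central.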